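Chlorine and hydrogen on one side, a bare ring atom and a substituted ring atom on the other: these groups flank the moving bond in both `C1(CN(C)CC[N:1]1[c:8]1ccc([n:2][c:3]1-[c:4]1[c:6](cc(Cl)c[cH:5]1)Cl)NC[C@@H](Nc1ccc(c(N)n1)[N+](=O)[O-])C)=O`, compound P, and `c1c([c:16]([c:10]([cH:11]c1)-[c:13]1[c:14](c(=O)c2ccc(c(c2[o:12]1)CN1CCCC1)O)[OH:15])[Cl:17])Cl`, compound Q. The moving bond is C3-C4 in compound P and C13-C10 in compound Q, and in both it links a benzene ring to a six-membered ring that contains a heteroatom. That much is alike. The differences begin at the heteroatom: compound P offers a ring nitrogen in a pyridine ring, while compound Q offers a ring oxygen in a pyranone ring fused to a phenol ring. The substituted neighbour differs too, for C8 holds a six-membered amide ring through N1, whereas C14 holds only the oxygen O15. On the benzene side, a second chlorine stands opposite the moving bond in compound P and beside the first chlorine in compound Q. In each the step is a biaryl-type turn through the plane. The question then asks which atoms meet on each edge as the rings pass through that plane, and what the turn costs. A neural network potential named OrbMol v2 produced energies and geometries. Compound P comes first, edge by edge. Of the four atoms beside the axis of compound P, C6 bears a chlorine, C5 bears a hydrogen, C8 bears a nitrogen substituent and N2 is bare. In the flat form of compound P C8 lines up with C5, and N2 with C6. The twist of one ring against the other of compound P goes from about 70° before the turn to 1° in the transition structure and to about 65° after the turn. Where C8 of compound P passes C5, N1···H5 closes to 2.09 Å at the saddle. Values are gas-phase electronic energy, counted from the starting minimum. The turn demands a climb of 13.3 kcal/mol to the saddle point for compound P. Each barrier comes from one starting conformer only. Counted from the start, the final form of compound P is 2.4 kcal/mol higher. The potential stands in for ωB97M-V with def2-TZVPD. Compound Q follows with the same reading, its neighbours taken in turn. Around C13-C10 of compound Q, C14 bears a hydroxy group, O12 is bare, C16 bears a chlorine and C11 bears a hydrogen. At the transition state C14 of compound Q faces C11 and O12 faces C16. The twist about C13-C10 of compound Q reads 0° in the transition structure, against about 55° before the turn and about 55° after the turn. On the edge where C14 of compound Q faces C11, the closest contact at the transition state is O15···H11 at 1.95 Å. Where O12 of compound Q passes C16, O12···Cl17 closes to 2.78 Å in the transition state. C13-C10 of compound Q reads 1.49 Å in the transition structure, against 1.48 Å before the turn and 1.48 Å after the turn. The second profile holds a barrier of 8.0 kcal/mol for compound Q. The end of compound Q lies at 0.6 kcal/mol against the start, which counts as level. A single saddle point was found per molecule, and more may exist. Reading the two profiles together completes the answer. The barrier of compound P is 5.3 kcal/mol higher than that of compound Q. Away from the moving bond, compound P carries an amino side chain ending in a pyridine ring with a nitro group, and compound Q carries a pyrrolidine ring on a methylene link. The molecules differ in more than the groups beside the axis.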